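`Fc1cccc([CH:2]=[CH2:4])c1.C[C:1](=[O:8])[O:7][OH:9]`

The bonds to be made and broken at C2, C4, O7, O9 and H9 are read from the reaction as drawn: `Fc1cccc([CH:2]=[CH2:4])c1.C[C:1](=[O:8])[O:7][OH:9]>>Fc1cccc([C@@H:2]2[CH2:4][O:9]2)c1.C[C:1]([OH:8])=[O:7]`. As drawn, from left to right, this step is an epoxidation of an alkene by a peracid (the Prilezhaev reaction). Three bonds are new on the product side: C4-O9, C2-O9 and H9-O8. Two are gone: O9-H9 and O9-O7. On the left stand two molecules. The alkene is a benzene ring with a vinyl group on one carbon and fluorine on the carbon meta to it; C2 is the vinyl carbon joined to the ring, C4 is the methylene end, and a double bond joins the two. The peracid carries a methyl group on C1, which bears O8 by a double bond and O7 by a single bond; O7 is joined to O9, and O9 holds H9. On the right stand two molecules as well. One is an epoxide, a three-membered ring of two carbons and one oxygen, with the fluorinated benzene ring as its one substituent. In it O9 bridges C2 and C4, C4-C2 drops to a single bond, C2 bears the benzene ring and one hydrogen and is drawn with a defined configuration, and C4 bears two hydrogens. The other is acetic acid: the former H9 is bonded to O8, C1-O8 drops to a single bond, and C1-O7 rises to a double bond. All energies are electronic energies in the gas phase; a reaction energy is the difference between the separate, relaxed molecules of the two sides; both levels are run on one set of geometries, from B3LYP-D3(BJ)/def2-SVP. This step's reaction energy reads -46.1 kcal/mol at B3LYP-D3(BJ)/def2-SVP and -43.5 kcal/mol at B3LYP-D3(BJ)/def2-TZVP: the reaction energy shifts by +2.6 kcal/mol. For this class (503 counted steps), the median shift is +2.8 kcal/mol, with eight of ten between +2.3 kcal/mol and +3.4 kcal/mol; this step, one of those counted, lies inside that span. For a further step of this class, add 2.8 kcal/mol to the value at B3LYP-D3(BJ)/def2-SVP, and the result estimates that step's reaction energy at B3LYP-D3(BJ)/def2-TZVP; 0.6 kcal/mol is the margin, that span's farthest reach from its median; what the margin covers is the shift's spread among the counted steps, not the error of either level. This step by the rule: -46.1 kcal/mol plus 2.8 kcal/mol comes to -43.3 kcal/mol; the calculation at B3LYP-D3(BJ)/def2-TZVP has -43.5 kcal/mol; the two values lie 0.2 kcal/mol apart, inside the margin.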